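The bonds to be made and broken are named by the labels of the reaction as drawn, `C[C@@H:9]1[CH2:2][C:5](CC#N)=[N:6]1>>C/[CH:9]=[N:6]/[C:5](CC#N)=[CH2:2]`. The step drawn here, read from left to right, is a four-electron ring opening of a 1-azetine. The reactant `C[C@@H:9]1[CH2:2][C:5](CC#N)=[N:6]1` is a four-membered ring of three carbon atoms and one nitrogen atom, which run C2, C5, N6, C9 around the ring and close back onto C2. The ring holds one double bond, C5-N6, and three single bonds, C2-C5, N6-C9 and C2-C9. C2 is a methylene carbon with two hydrogens and no other substituent. C5 bears a cyanomethyl arm, a methylene group that carries a cyano group; this arm stands outside the ring, and none of its bonds changes in the step. N6 has no hydrogen and no substituent, its bonds going to the two ring neighbours C5 and C9. C9 bears a methyl group and one hydrogen, and it is the one stereocentre of the reactant, with its configuration specified in the drawing. The one bond that breaks is C2-C9, the ring bond between the methylene carbon and the methyl-bearing carbon, and this break opens the ring. No bond forms between atoms that were apart in the reactant; the other three changes are changes of order along the chain C2, C5, N6, C9 that stays connected. C2-C5 rises to a double bond, N6-C9 rises to a double bond, and C5-N6 drops to a single bond. The open-chain product `[CH2:2]=[C:5](CC#N)/[N:6]=[CH:9]/C` has a terminal methylene at C2, and the cyanomethyl arm stays on C5. N6 links the two double bonds, and C9 now bears the methyl group and one hydrogen on a trigonal carbon, with the methyl group and C5 drawn on opposite sides of the double bond at C9. Electronic energies in the gas phase, barriers from the reactant at its lowest located minimum; both levels on geometries from B3LYP-D3(BJ)/def2-SVP. At B3LYP/def2-SVP this step's barrier is 32.3 kcal/mol, at B3LYP-D3(BJ)/def2-SVP 32.1 kcal/mol: a move by -0.2 kcal/mol. Its class, 328 steps computed alike, has a median of -0.3 kcal/mol for that change, with eight of ten from -1.3 kcal/mol to +0.3 kcal/mol: this step lies inside that span. The class's median move, -0.3 kcal/mol, is small: what counts on a next step of this class computed alike is the allowance: the barrier at B3LYP/def2-SVP with the median added came within 1.0 kcal/mol of the barrier at B3LYP-D3(BJ)/def2-SVP in eight of ten or more of these steps. Tried on this step: 32.0 kcal/mol expected, 32.1 kcal/mol found at B3LYP-D3(BJ)/def2-SVP: off by 0.1 kcal/mol, inside the allowance.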